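Here is my step, `C/[C:7](=[N:9]\C1OCCO1)[O:4][c:5]1ccccc1>>C[C:7]([N:9](C1OCCO1)[c:5]1ccccc1)=[O:4]`: which bonds have to be made and broken, and how high is its barrier?

The bond to make is C5-N9 and the bond to break is C5-O4, so the carbon C5 trades one partner for another. The step drawn here, read from left to right, is a Chapman rearrangement.

Take the left side of the arrow atom by atom. The reactant is an aryl imidate. Its central carbon C7 bears a methyl group, a single bond to O4 and a double bond to N9. O4 links C7 to C5, the ring carbon of a phenyl group, and the other five positions of that phenyl ring carry hydrogen. N9 has one substituent besides C7: a dioxolane ring, a saturated ring of five atoms with three carbons and two oxygens, attached through the carbon that lies between its two oxygen atoms. In the reactant, the chain C5, O4, C7, N9 joins the two atoms of the new bond.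

Reactant and product hold the same atoms, so this is an isomerisation of a single molecule, with nothing added and nothing lost, and neither structure carries a formal charge. Four bonds change in all: C5-N9 forms, C5-O4 breaks, O4-C7 rises to a double bond, and C7-N9 drops to a single bond. The methyl group and the dioxolane ring keep their bonds as drawn.

The product is a tertiary amide: O4 is now a carbonyl oxygen on C7, and N9 bears three carbons, namely C7, the phenyl carbon C5 and the dioxolane carbon.

Both barriers are electronic energies in the gas phase, counted from the reactant at its lowest located minimum, on geometries from B3LYP-D3(BJ)/def2-SVP. -0.8 kcal/mol: by so much this step's barrier moves from B3LYP-D3(BJ)/def2-SVP, 41.3 kcal/mol, to B3LYP-D3(BJ)/def2-TZVP, 40.5 kcal/mol. Eight of ten of the 117 steps of its class computed alike show a move between -1.8 kcal/mol and +0.1 kcal/mol, with a median of -0.5 kcal/mol: this step lies inside that span. Between B3LYP-D3(BJ)/def2-SVP and B3LYP-D3(BJ)/def2-TZVP the class's median move is small, -0.5 kcal/mol: on a next step of this class computed alike it is the allowance that counts: 1.3 kcal/mol around the barrier at B3LYP-D3(BJ)/def2-SVP with the median added, as in eight of ten or more of these steps. This step's own sum, 40.8 kcal/mol, misses its barrier at B3LYP-D3(BJ)/def2-TZVP by 0.3 kcal/mol: within the allowance; without the median added the miss is 0.8 kcal/mol; this step is one of the 117 steps counted.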